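Question: for the fragmentation `C[C:2](C)([C:7]#N)[CH2:1][NH:4]O>>C[C:2](C)=[CH2:1].N#[C:7][NH:4]O`, what would a reader of the structures alone forecast for the saddle point and the barrier, and what does the calculation give?

The forecaster could see the drawn reactant `C[C:2](C)([C:7]#N)[CH2:1][NH:4]O`, the two products `[CH2:1]=[C:2](C)C` and `N#[C:7][NH:4]O`, and the list of bonds that change. It could see no energy, no length and no bond order of the calculation. The structures themselves say this. In the reactant the quaternary carbon C2 bears two methyl groups, the cyano carbon C7 and the methylene carbon C1, and C1 bears the nitrogen N4, which carries a hydroxyl group. Between reactant and products C2-C7 breaks, C1-N4 breaks and N4-C7 forms. C2-C1 rises to a double bond. No hydrogen changes its place, and the four reacting atoms make up a ring of four.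

The forecaster reasoned that four centres in such a ring could not all overlap favourably at once, so it expected a costly barrier. It thought that the lone pair on N4 would soften the cost by attacking C7. It also thought that the cyano group would be a decent migrating group. It reasoned that the two methyl groups should stabilise positive character at C2. The forecaster pictured C1-N4 as stretched but not wholly broken, and it expected C2-C7 to be the longer of the two breaking bonds. It judged that both products would be stable molecules, so the transition state should be neither early nor late but central.

Now the geometry of the calculation. The saddle point shows 1.51 Å for N4-C7 and 1.73 Å for C2-C7 and 2.07 Å for C1-N4 at the transition state. The forecast that C2-C7 would be the longer of the two breaking bonds does not hold. For the bond orders, the charges are IAO charges and the bond orders are of Wiberg's kind, in the IAO basis, at B3LYP-D3(BJ)/def2-SVP on the data set's geometries. On the new bond: N4-C7 has made 71% of its change in bond order at the transition state. On the two breaking bonds: C2-C7 has made 39% of its change in bond order, and C1-N4 has made 58% of its change in bond order. Set side by side, the bond order of C2-C7 at the transition state, 0.62, is larger than that of C1-N4, 0.43. The bond between the two alkene carbons appears as C2-C1 with a bond order of 1.22 at the transition state. Over the ring as a whole, the three forming and breaking bonds have made 56% of their change in bond order on average.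

The question of height comes next, and for it energies are given in electronic energy at B3LYP-D3/TZVP in the gas phase, unless something else is named, and a barrier is counted from the reactant as the data set optimised it on its own. The RGD1 data set gives the energies, at B3LYP-D3/TZVP; ours, on the set's geometries, are the bond orders and charges, at B3LYP-D3(BJ)/def2-SVP; the set assigned the saddle point to this reaction with a trained classifier, and it reports no path followed from it at a DFT level. The calculation gives a 75.5 kcal/mol barrier in electronic energy at B3LYP-D3/TZVP in the gas phase (above the reactant as the data set optimised it on its own). For the balance of the two sides it gives a 28.4 kcal/mol reaction energy in electronic energy at B3LYP-D3/TZVP in the gas phase (between the molecules of the two sides, each as the data set optimised it on its own). The way back has a reverse barrier of 47.1 kcal/mol in electronic energy at B3LYP-D3/TZVP in the gas phase (above the separate products, each as the data set optimised it on its own).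

The verdicts, item by item. On the bond from the methylene carbon to nitrogen: the blind forecast of 2.05 Å for C1-N4 at the transition state is 0.02 Å shorter than the calculated value and counts as a hit. On the bond from the quaternary carbon to the cyano carbon: the forecast of 2.15 Å for C2-C7 is 0.42 Å longer than the calculated value. On the position of the saddle point: the blind forecast that the transition state would be central holds: this is a central transition state. On the height: the blind forecast of 62.0 kcal/mol for the barrier in electronic energy at B3LYP-D3/TZVP in the gas phase (above the reactant as the data set optimised it on its own) lies 13.5 kcal/mol under the calculated value.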